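The reacting atoms form a ring of six atoms at the saddle point of this step, and the labels of the reaction as drawn name them: `CO/[CH:4]=[CH:5]/[CH:8]=[CH2:2].O=C1C=CC(=O)[CH:7]=[C:1]1F>>CO[C@@H:4]1[CH:5]=[CH:8][CH2:2][C@H:7]2C(=O)C=CC(=O)[C@@:1]12F`. Round the ring they run C2, C8, C5, C4, C1, C7. As drawn, from left to right, this step is a Diels-Alder reaction.

Which bonds change on the way to the product? C2-C7 forms and C4-C1 forms, two new bonds. C8-C5 rises to a double bond. C2-C8 drops to a single bond, C5-C4 drops to a single bond, and C7-C1 drops to a single bond. C4 carries the methoxy group, and C1 carries the fluorine. The transition state is exo.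

Where does the structure of that saddle point come from? The saddle point and the minima on both sides were optimised at B3LYP-D3(BJ)/def2-SVP, and every other level named below is a single point on those geometries. Two questions stay open: how high is the barrier at the geometry's own level, and what does each other level give?

Begin with the geometry's own level. Unless something else is named, an energy here is an electronic energy at B3LYP-D3(BJ)/def2-SVP in the gas phase, and a barrier is counted from the separated molecules. The calculation gives a 7.9 kcal/mol barrier above the separated molecules, in electronic energy at B3LYP-D3(BJ)/def2-SVP in the gas phase. For the whole step it finds a reaction energy between the separate, relaxed molecules of the two sides, in electronic energy at B3LYP-D3(BJ)/def2-SVP in the gas phase that comes to -36.4 kcal/mol.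

What does B3LYP/def2-SVP give on those structures? This single point yields a 19.8 kcal/mol barrier above the separated molecules, in electronic energy at B3LYP/def2-SVP//B3LYP-D3(BJ)/def2-SVP in the gas phase. For the whole step it yields a reaction energy between the separate, relaxed molecules of the two sides, in electronic energy at B3LYP/def2-SVP//B3LYP-D3(BJ)/def2-SVP in the gas phase that comes to -25.2 kcal/mol.

What does the dispersion term do to the barrier? At B3LYP-D3(BJ)/def2-SVP, in electronic energy, the D3(BJ) dispersion term lowers the barrier, counted from the separated molecules, by 11.9 kcal/mol.

Another basis set comes next: what does B3LYP/6-31G(d) give? Here the saddle point stands at a 19.8 kcal/mol barrier above the separated molecules, in electronic energy at B3LYP/6-31G(d)//B3LYP-D3(BJ)/def2-SVP in the gas phase. The two sides of the step are separated by a reaction energy between the separate, relaxed molecules of the two sides, in electronic energy at B3LYP/6-31G(d)//B3LYP-D3(BJ)/def2-SVP in the gas phase that comes to -24.8 kcal/mol. In electronic energy in the gas phase, the change from B3LYP-D3(BJ)/def2-SVP to B3LYP/6-31G(d)//B3LYP-D3(BJ)/def2-SVP raises the barrier, counted from the separated molecules, by 11.9 kcal/mol.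

Then another functional, with a basis set of its own: what does M06-2X/def2-TZVP give? Its single point comes out as a 14.8 kcal/mol barrier above the separated molecules, in electronic energy at M06-2X/def2-TZVP//B3LYP-D3(BJ)/def2-SVP in the gas phase. The step as a whole has a reaction energy between the separate, relaxed molecules of the two sides, in electronic energy at M06-2X/def2-TZVP//B3LYP-D3(BJ)/def2-SVP in the gas phase that comes to -35.6 kcal/mol. In electronic energy in the gas phase, the change from B3LYP-D3(BJ)/def2-SVP to M06-2X/def2-TZVP//B3LYP-D3(BJ)/def2-SVP raises the barrier, counted from the separated molecules, by 6.9 kcal/mol.

One more level remains: what does PBE0-D3(BJ)/def2-SVP give for the barrier and for the reaction energy? The saddle point now stands at a 6.0 kcal/mol barrier above the separated molecules, in electronic energy at PBE0-D3(BJ)/def2-SVP//B3LYP-D3(BJ)/def2-SVP in the gas phase. The step as a whole carries a reaction energy between the separate, relaxed molecules of the two sides, in electronic energy at PBE0-D3(BJ)/def2-SVP//B3LYP-D3(BJ)/def2-SVP in the gas phase that comes to -45.5 kcal/mol. In electronic energy in the gas phase, the change from B3LYP-D3(BJ)/def2-SVP to PBE0-D3(BJ)/def2-SVP//B3LYP-D3(BJ)/def2-SVP lowers the barrier, counted from the separated molecules, by 1.9 kcal/mol.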